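The bonds to be made and broken are read from the labelled reaction `C/[N:3]=[N+:5](\C)[N-:6]C(=O)C(F)F.CO[C:1]#[CH:8]>>CO[C:1]1=[CH:8][N:3](C)[N:5](C)[N:6]1C(=O)C(F)F`. The step drawn here, read from left to right, is a 1,3-dipolar cycloaddition of an azimine to an alkyne. Two bonds form, N3-C8 and N6-C1, and the drawing breaks none. The azimine is an open chain of three nitrogen atoms: N3 carries a methyl group and a double bond to N5; N5 carries another methyl group and the formal positive charge; N6, joined to N5 by a single bond, carries the formal negative charge and a difluoroacetyl group. The other molecule is methoxyacetylene, whose triple bond joins C1, bearing the methoxy group, to C8, bearing one hydrogen. N3-N5 drops to a single bond, and C8-C1 drops to a double bond. The product is neutral as drawn, with no formal charge on N5 or N6. Its ring runs through C1, C8, N3, N5 and N6. The methoxy group stands on the ring carbon bonded to N6, and the hydrogen on the ring carbon bonded to N3. The level is B3LYP-D3(BJ)/def2-SVP throughout, and the kind of energy is electronic; no structure was relaxed in a solvent model: each such model acts on the gas-phase geometries as they are; barriers are heights above the separated molecules. This step's barrier stands at 3.1 kcal/mol in the gas phase and at 10.0 kcal/mol in a conductor-like polarizable continuum model of acetonitrile, and the shift is +6.9 kcal/mol. Taking the 406 counted steps of the class together, the barrier shifts by a median of +3.6 kcal/mol, in eight of ten steps by +1.4 kcal/mol to +5.9 kcal/mol; this step is one of the counted; it lies above that span. Turning to a further step of this class, the estimate of the barrier in the conductor-like model of acetonitrile is the value in the gas phase plus 3.6 kcal/mol, the margin being 2.3 kcal/mol, the span's greatest distance from the median; such a margin leaves the continuum model's own error aside; the margin of this class is larger than half of its median shift (2.3 kcal/mol against 3.6 kcal/mol): in eight of ten counted steps the barrier shifts the same way, by +1.4 kcal/mol at one end and +5.9 kcal/mol at the other. Carried out on this step, the rule gives 3.1 kcal/mol plus 3.6 kcal/mol, that is 6.7 kcal/mol, and the calculation in the conductor-like model of acetonitrile has 10.0 kcal/mol; the gap, 3.3 kcal/mol, lies outside the margin; with nothing added the gap would be 6.9 kcal/mol. This step's gas-phase barrier is better taken from ωB97M-V/def2-TZVP, which on the same geometries gives 11.6 kcal/mol.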